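On the left of `O=[N+]([O-])/[CH:6]=[CH:4]/[CH:8]=[CH2:1].O=C1C[C:3](=[CH2:9])C(=O)O1>>O=C1C[C@@:3]2(C(=O)O1)[C@H:6]([N+](=O)[O-])[CH:4]=[CH:8][CH2:1][CH2:9]2`, a nitro group sits on C6, while C1 at the far end of the four-carbon chain carries two hydrogens and no substituent. In the other reactant, C9 is a terminal methylene carbon, and C3 stands in a ring between a ring methylene carbon and a ring carbonyl carbon.

The step drawn here, read from left to right, is a Diels-Alder reaction.

What are the two reactants? The diene `O=[N+]([O-])/[CH:6]=[CH:4]/[CH:8]=[CH2:1]` is a nitrobutadiene, with double bonds C6-C4 and C8-C1 joined by the single bond C4-C8. The nitro group and C8 are drawn trans across C6-C4. The dienophile `O=C1C[C:3](=[CH2:9])C(=O)O1` is a five-membered cyclic anhydride: its ring holds two carbonyl carbons with the ring oxygen between them, a methylene carbon and C3. Its double bond C9-C3 points out of the ring.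

What is the product? In `O=C1C[C@@:3]2(C(=O)O1)[C@H:6]([N+](=O)[O-])[CH:4]=[CH:8][CH2:1][CH2:9]2`, two rings share the single atom C3: the five-membered anhydride ring and a six-membered carbon ring made up of C3, C6, C4, C8, C1 and C9.

Which bonds are new and which are gone? Two bonds form, C1-C9 and C6-C3, and the drawing shows none breaking outright. C8-C4 rises to a double bond. C1-C8, C4-C6 and C9-C3 each drop to a single bond.

What stands at the reacting atoms on the product side? C3 is bonded to four carbons. C6 is its neighbour and bears one hydrogen, and both centres are drawn with a defined configuration. C1 and C9 are adjacent methylene carbons.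

Reaction energies are differences between the separate, relaxed molecules of the two sides; one set of geometries, optimised at B3LYP-D3(BJ)/def2-SVP, serves both levels; electronic energies in the gas phase are used throughout. This step's reaction energy reads -44.1 kcal/mol at B3LYP-D3(BJ)/def2-SVP and -34.1 kcal/mol at B3LYP-D3(BJ)/def2-TZVP; the shift is +10.0 kcal/mol. In this class, with 4,069 steps counted, the shift has its median at +7.6 kcal/mol; +5.0 kcal/mol to +8.9 kcal/mol holds eight of ten; this step is among those counted and lies over that span. For a further step in this class, the estimate of the reaction energy at B3LYP-D3(BJ)/def2-TZVP is the value at B3LYP-D3(BJ)/def2-SVP plus 7.6 kcal/mol; 2.6 kcal/mol is the margin, that span's farthest reach from its median; that margin is on the change of level alone. Worked on this step, -44.1 kcal/mol plus 7.6 kcal/mol makes -36.5 kcal/mol, where B3LYP-D3(BJ)/def2-TZVP gives -34.1 kcal/mol; the difference, 2.4 kcal/mol, is inside the margin; since the margin is the span's longer side, a step beyond the end nearer the median can still lie inside it. On the same geometries the more reliable ωB97M-V/def2-TZVP gives this step a reaction energy of -45.4 kcal/mol.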